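`CCC[CH2:8][S:2][S@:1](C(C)(C)C)=[O:3]>>CCC[CH:8]=[S:2].CC(C)(C)[S:1][OH:3]`

`CC(C)(C)[S@@:1](=[O:3])[S:2][CH2:8]c1ccccc1>>CC(C)(C)[S:1][OH:3].c1ccc([CH:8]=[S:2])cc1`

Each of the two reactions drawn here, read from left to right, is a syn elimination of a thiosulfinate over five centres, giving a thiocarbonyl compound and a sulfenic acid.

What stays the same in the propyl member and the phenyl member is the thiosulfinate core: S1 carries a tert-butyl group, is double-bonded to O3 and is joined to S2, and S2 is bonded to the carbon C8, which carries H8. The propyl member starts from the butyl thiosulfinate and the phenyl member from the benzyl thiosulfinate. The same atoms react in both: H8, C8, S2, S1 and O3 form a ring of five atoms at the transition state. H8-O3 forms, H8-C8 breaks and S2-S1 breaks. C8-S2 rises to a double bond, and S1-O3 drops to a single bond. The one group that is changed is the group on C8, a propyl chain in the propyl member and a phenyl ring in the phenyl member. It sits directly on a reacting atom, the carbon that gives up its hydrogen and takes on the double bond. Both members give the same sulfenic acid, with the tert-butyl group on S1, S1 bonded to O3 and O3 bonded to the former H8. The other product is butanethial from the propyl member and thiobenzaldehyde from the phenyl member.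

The level and the medium stay the same throughout: B3LYP-D3(BJ)/def2-SVP, in the gas phase; each structure is optimised at B3LYP-D3(BJ)/def2-SVP, and the harmonic frequencies are computed on it at the same level; no lower barrier is named where the two lie within 1.0 kcal/mol; a barrier means, for both members, the height above the reactant at its lowest located minimum; zero-point-corrected means that the zero-point energy of the harmonic vibrations is added to the electronic energy.

The propyl member comes to a barrier of 17.2 kcal/mol in electronic energy, the phenyl member to one of 14.8 kcal/mol; between the two lies a gap of 2.4 kcal/mol, the phenyl member being the lower.

In the zero-point-corrected energy, the propyl member has a barrier of 13.7 kcal/mol and the phenyl member one of 11.4 kcal/mol; the gap is 2.3 kcal/mol, and the lower barrier is the phenyl member's.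

Between electronic energy and the zero-point-corrected energy the two barriers move by -3.5 kcal/mol (the propyl member) and -3.4 kcal/mol (the phenyl member); taken as the phenyl member's barrier less the propyl member's, the gap is -2.4 kcal/mol in electronic energy and -2.3 kcal/mol in the zero-point-corrected energy, a move of 0.1 kcal/mol.

For the 64 pairs counted in this class, which 51 reactions make up, a barrier's move has a median size of 3.5 kcal/mol, a gap's move one of 0.1 kcal/mol, and eight of ten gaps move by no more than 0.2 kcal/mol; the order that is called in electronic energy, in 32 pairs, stands in the zero-point-corrected energy in 30, is turned round in none and is too close to call in 2; the count holds this pair too.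

Should a further pair of this class come up, what the gap is in electronic energy serves as the estimate in the zero-point-corrected energy, and 0.2 kcal/mol is what eight of ten keep within; against a gap's 0.1 kcal/mol, a barrier's own median move is 3.5 kcal/mol: twice as much or more; how true the harmonic treatment is lies outside these numbers.

This pair's gap moves by 0.1 kcal/mol, within the 0.2 kcal/mol that eight of ten keep; and the order stands: the lower barrier is the phenyl member's in electronic energy and in the zero-point-corrected energy.

How often such an estimate holds was counted on some computed cases of the class; for further cases it may hold less often.

A basis as small as def2-SVP describes oxidised sulfur poorly. Outside that comparison, on the same geometries, the more reliable ωB97M-V/def2-TZVP gives electronic barriers of 27.8 kcal/mol for the propyl member and 24.9 kcal/mol for the phenyl member.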